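`C1CC1[N+:1](=[CH2:3])[O-:9].NC(=O)[CH:2]=[CH2:4]>>NC(=O)[C@H:2]1[CH2:3][N:1](C2CC2)[O:9][CH2:4]1`

`CC[N+:1](=[CH2:3])[O-:9].NC(=O)[CH:2]=[CH2:4]>>CC[N:1]1[CH2:3][C@@H:2](C(N)=O)[CH2:4][O:9]1`

The two reactions drawn here belong to one class: read from left to right, each is a 1,3-dipolar cycloaddition of a nitrone to an alkene.

Same in both: the alkene partner and the nitrone core. The alkene has its double bond between C2 and C4; C2 bears the carbamoyl group and C4 is a bare methylene end. The nitrone has C3, a methylene carbon, double-bonded to N1, and O9 on N1; N1 carries the formal positive charge and O9 the formal negative one, so C3, N1 and O9 are the three atoms of the dipole. Both reactions make two new bonds: C3-C2 forms and O9-C4 forms. C3-N1 drops to a single bond, and C2-C4 drops to a single bond. No bond breaks outright, and the drawn products carry no formal charges. The one group that changes sits on N1: a three-membered carbon ring in the cyclopropyl member, a two-carbon chain in the ethyl member. N1 is the dipole's middle atom and takes part in neither new bond; it is bonded directly to C3 and to O9, the atoms that gain them. Each product is a five-membered ring of N1, C3, C2, C4 and O9, an isoxazolidine, with the carbamoyl group on C2 and the varied group on N1.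

The energies at both levels rest on the geometries optimised at B3LYP-D3(BJ)/def2-SVP; the zero of both barriers is the separated molecules; two barriers that lie 1.0 kcal/mol or less apart count as too close to call; electronic energy and the gas phase apply to every barrier here. The members are compared by their exo transition states, and the endo ones are left out.

At M06-2X/def2-TZVP, the cyclopropyl member has a barrier of 11.1 kcal/mol and the ethyl member one of 10.0 kcal/mol; the ethyl member's is the lower by 1.1 kcal/mol.

For the cyclopropyl member the barrier at ωB97M-V/def2-TZVP is 10.7 kcal/mol, for the ethyl member it is 9.9 kcal/mol, a gap of 0.8 kcal/mol: too close to call.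

Going from M06-2X/def2-TZVP to ωB97M-V/def2-TZVP, the barrier of the cyclopropyl member moves by -0.4 kcal/mol, that of the ethyl member by -0.1 kcal/mol; the gap between the two, counted as the ethyl member's barrier less the cyclopropyl member's, changes from -1.1 kcal/mol to -0.8 kcal/mol, by 0.3 kcal/mol.

Over 268 counted pairs, made of 330 reactions of this class, the sizes of the moves have these medians: 0.7 kcal/mol for a barrier, 0.2 kcal/mol for a gap; for eight of ten gaps the move is 0.5 kcal/mol or less; of the 170 pairs whose gap is called at M06-2X/def2-TZVP, the order at ωB97M-V/def2-TZVP is the same in 159, the reverse in none and too close to call in 11; this pair is one of those counted.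

When a further pair of the class is taken up, the estimate of the gap at ωB97M-V/def2-TZVP is the gap at M06-2X/def2-TZVP, to within 0.5 kcal/mol in eight cases of ten; the barriers themselves move at least twice as far: 0.7 kcal/mol in the median against 0.2 kcal/mol; these numbers are on the change of level alone, not on how true either level is.

With 0.3 kcal/mol, the move of this pair's gap lies within the allowance of 0.5 kcal/mol; the order of the two is called at M06-2X/def2-TZVP and too close to call at ωB97M-V/def2-TZVP.

How often such an estimate holds was counted on some computed cases of the class; for further cases it may hold less often.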